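`C/[N:8]=[N+:1](\C)[N-:3]C(=O)C(F)F.C[C:2]#[CH:6]>>C[N:8]1[N:1](C)[N:3](C(=O)C(F)F)[C:2](C)=[CH:6]1`

`C/[N:8]=[N+:1](\C)[N-:3]C(=O)C(F)F.Br[C:2]#[CH:6]>>C[N:8]1[N:1](C)[N:3](C(=O)C(F)F)[C:2](Br)=[CH:6]1`

The two reactions drawn here belong to one class: read from left to right, each is a 1,3-dipolar cycloaddition of an azimine to an alkyne.

The single change between the two structures is the group on C2: a methyl group in the methyl member, a bromine atom in the bromo member. C2 is a reacting atom and gains a bond, so the changed group stands directly on an atom that gains a bond. Everything else is common to both members. The azimine is an open chain of three nitrogens, N8, N1 and N3. N8 carries a methyl group and is drawn double-bonded to N1; N1 carries a second methyl group and a formal positive charge; N3 carries a formal negative charge and the difluoroacetyl group. The alkyne is terminal: C2 is triple-bonded to C6, and C6 carries a hydrogen. Two bonds form, N8-C6 and N3-C2, joining the ends of the nitrogen chain to the two alkyne carbons. N8-N1 drops to a single bond, and C6-C2 drops to a double bond. No link between these five atoms is severed as drawn. The products are neutral five-membered rings of N8, N1, N3, C2 and C6; each ring nitrogen keeps its substituent, C2 keeps its methyl group or bromine atom, and C6 keeps its hydrogen.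

All barriers here are electronic energies in the gas phase; the two barriers have one kind of zero: the separated molecules; one set of geometries, from B3LYP-D3(BJ)/def2-SVP, serves both levels; at 1.0 kcal/mol or less a gap counts as too close to call. The methyl member comes to a barrier of 5.5 kcal/mol at B3LYP-D3(BJ)/def2-SVP, the bromo member to one of 7.1 kcal/mol, a gap of 1.6 kcal/mol with the methyl member as the lower. The barriers at B3LYP-D3(BJ)/def2-TZVP are 11.8 kcal/mol for the methyl member and 12.4 kcal/mol for the bromo member; with 0.6 kcal/mol between the two, the barriers are too close to call. The barriers move by +6.3 kcal/mol for the methyl member and by +5.3 kcal/mol for the bromo member between B3LYP-D3(BJ)/def2-SVP and B3LYP-D3(BJ)/def2-TZVP: the gap (the bromo member's barrier less the methyl member's) goes from +1.6 kcal/mol to +0.6 kcal/mol and so moves by 1.0 kcal/mol. With 532 pairs of 359 reactions of this class counted, 5.1 kcal/mol is the median size of a barrier's move and 0.6 kcal/mol that of a gap's; eight of ten gaps move by 1.4 kcal/mol or less; 355 of the pairs have a gap that is called at B3LYP-D3(BJ)/def2-SVP: at B3LYP-D3(BJ)/def2-TZVP the order is kept in 311 of these, turned round in none and too close to call in 44; this pair is one of those counted. Should a further pair of this class come up, carry the gap over from B3LYP-D3(BJ)/def2-SVP to B3LYP-D3(BJ)/def2-TZVP unchanged and allow 1.4 kcal/mol, which covers eight cases of ten; a single barrier is another matter: its median move, 5.1 kcal/mol, is at least twice the gap's, 0.6 kcal/mol; how true either level is lies outside these numbers. For this pair the gap's move is 1.0 kcal/mol: within the 1.4 kcal/mol of eight in ten; the pair's order, called at B3LYP-D3(BJ)/def2-SVP, comes too close to call at B3LYP-D3(BJ)/def2-TZVP.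

How often such an estimate holds was counted on some computed cases of the class; for further cases it may hold less often.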